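Let us put `C[c:7]1[n:2][n:6][cH:1][o:9]1` on the board and read what stands on the reacting atoms. It is a ring of five atoms. C7 carries the methyl group and is bonded to N2 on one side and to O9 on the other. C1 carries only a hydrogen and is bonded to N6 and to O9. N2 and N6 are bonded to each other, and the oxygen O9 bridges the two carbons.

Now the product, `C[C-:7]=[N+:2]=[N:6][CH:1]=[O:9]`. The ring is gone and we have an open chain. C7-O9 breaks, and no new bond is drawn anywhere in exchange. As drawn, C7 now bears a formal negative charge and N2 a formal positive one, while C1 with its hydrogen and O9 make up a formyl group at the other end of the chain, still attached to N6. The methyl group stays on C7 throughout.

So we have one step and one bond cut. What we ask is this: how high is the saddle point above the ring, how does the open chain stand against the ring in energy, and how far does each answer depend on the level we name beside it?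

We need a convention before any energy goes on the board: barriers are counted from the minimum at the reactant end of the path; unless something else is named they are given in electronic energy, in the gas phase, at B3LYP-D3(BJ)/def2-SVP. The saddle point and the minima on both sides were optimised there, and the other levels are single points on those structures.

For the opening of the ring the calculation gives a barrier in electronic energy above the minimum at the reactant end of the path at B3LYP-D3(BJ)/def2-SVP in the gas phase that comes to 38.5 kcal/mol. For the open chain against the ring we write beside it a reaction energy in electronic energy between the minima at the two ends of the path at B3LYP-D3(BJ)/def2-SVP in the gas phase that comes to 31.5 kcal/mol.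

Now we turn to the second level on our board. We then find a barrier in electronic energy above the minimum at the reactant end of the path at B3LYP/def2-SVP//B3LYP-D3(BJ)/def2-SVP in the gas phase that comes to 38.6 kcal/mol. As for the shift, set against B3LYP-D3(BJ)/def2-SVP, B3LYP/def2-SVP//B3LYP-D3(BJ)/def2-SVP moves the barrier, counted from the minimum at the reactant end of the path, by 0.1 kcal/mol, which counts as about the same, both in electronic energy in the gas phase. The chain against the ring comes out as a reaction energy in electronic energy between the minima at the two ends of the path at B3LYP/def2-SVP//B3LYP-D3(BJ)/def2-SVP in the gas phase that comes to 30.9 kcal/mol.

The third level on our board has a barrier in electronic energy above the minimum at the reactant end of the path at M06-2X/def2-TZVP//B3LYP-D3(BJ)/def2-SVP in the gas phase that comes to 44.9 kcal/mol. Its value for ring and chain is a reaction energy in electronic energy between the minima at the two ends of the path at M06-2X/def2-TZVP//B3LYP-D3(BJ)/def2-SVP in the gas phase that comes to 37.1 kcal/mol. For the barrier, set against B3LYP-D3(BJ)/def2-SVP, M06-2X/def2-TZVP//B3LYP-D3(BJ)/def2-SVP raises the barrier, counted from the minimum at the reactant end of the path, by 6.4 kcal/mol, both in electronic energy in the gas phase.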